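The forecaster thought first of an alkyl group hopping between the two outer carbons of a three-carbon unit. Before retelling more of that, the structures themselves. The reactant is `[H]/N=[C:6](\[CH:4]=[C:5](\N)O)[CH:7](C)C` and the product is `C[CH:7](C)[C:5](N)(O)[CH:4]=[C:6]=N`. In the reactant C7, the carbon of the isopropyl group that bears two methyl groups, is bonded to C6, the carbon of the imine. C6 is bonded to C4, and C4 is double-bonded to C5, which carries the amino and the hydroxyl group. In the product C7 sits on C5 instead. Between the two pictures C7-C5 forms and C7-C6 breaks. C5-C4 drops to a single bond, and C6-C4 rises to a double bond. The reacting atoms C7, C6, C4 and C5 make a ring of four atoms at the transition state.

Now the reasoning behind the guesses. The forecaster pictured C7 roughly equidistant from C6 and C5 at the saddle point, and it reasoned that the bonding to either carbon would be weak there. It expected a large electronic cost, since the migrating carbon would be gripped weakly while the three-carbon fragment would have to take up a new charge distribution and an emerging cumulated unit. The forecaster thought that the amino and hydroxyl groups on C5 could help somewhat if C7 took on carbanion character and C5 cationic character. It expected the product to lie above the reactant, because conjugation would be given up. For the geometry, the forecaster expected both partial bonds to be stretched well beyond ordinary bond lengths, with the breaking one somewhat longer than the forming one. The forecaster judged that the transition state should be called central, since both bonds would be far from their equilibrium values.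

Then the calculation, geometry before energy. The saddle point shows lengths of 2.34 Å for C7-C5 and 2.21 Å for C7-C6 at the transition state. For what comes next, note that the charges are IAO charges and the bond orders are of Wiberg's kind, in the IAO basis, at B3LYP-D3(BJ)/def2-SVP on the data set's geometries. The two partial bonds to C7 come out with a C7-C5 bond order of 0.29 at the transition state and a C7-C6 bond order of 0.37. The carbon backbone has a C6-C4 bond order of 1.54 and a C5-C4 bond order of 1.11. On how far each has come: C7-C5 stands at 30% of its change in bond order, and C7-C6 stands at 62% of its change in bond order. As an average, the two forming and breaking bonds have made 46% of their change in bond order on average, and the calculation gives a synchronicity of 0.65 at the transition state. For the charges on three of the reacting carbons the calculation gives a charge of -0.23 e on C7 at the transition state, a charge of 0.22 e on C6 and a charge of 0.41 e on C5.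

Energies need a convention, which I note once: energies are given in electronic energy at B3LYP-D3/TZVP in the gas phase, unless something else is named, and a barrier is counted from the reactant as the data set optimised it on its own. The saddle point and the energies, at B3LYP-D3/TZVP, come from the RGD1 data set, which assigned the saddle point to this reaction with a trained classifier and reports no path followed from it at a DFT level; ours, on the data set's geometries, are the bond orders and charges, at B3LYP-D3(BJ)/def2-SVP. For the step as written the calculation gives a barrier in electronic energy at B3LYP-D3/TZVP in the gas phase (above the reactant as the data set optimised it on its own) that comes to 79.1 kcal/mol. Between the two sides it gives a 10.2 kcal/mol reaction energy in electronic energy at B3LYP-D3/TZVP in the gas phase (between the molecules of the two sides, each as the data set optimised it on its own). For the way back it gives a reverse barrier of 68.9 kcal/mol in electronic energy at B3LYP-D3/TZVP in the gas phase (above the product as the data set optimised it on its own).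

Verdicts, item by item. On the barrier: the blind forecast of 48.0 kcal/mol for the barrier in electronic energy at B3LYP-D3/TZVP in the gas phase (above the reactant as the data set optimised it on its own) was 31.1 kcal/mol too low. On the forming bond: the blind forecast of 2.15 Å for C7-C5 at the transition state was 0.19 Å too short. On the breaking bond: the forecast of 2.20 Å for C7-C6 was 0.01 Å too short, which counts as a hit. On the position of the saddle point: the blind forecast that the transition state would be central holds: the saddle point is central.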